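`c1(cc(c(OC)c(OC)c1)OC)/C=C/C(=O)c1n2nc(C)sc2n[c:2]1[Cl:8].c1cccc[c:7]1[O-:9]`

The forecaster thought first of the ring carbon C2 and its chlorine in this reaction: `c1(cc(c(OC)c(OC)c1)OC)/C=C/C(=O)c1n2nc(C)sc2n[c:2]1[Cl:8].c1cccc[c:7]1[O-:9]>>c1c(c(c(OC)cc1/C=C/C(c1n2nc(sc2n[c:2]1[O:9][c:7]1ccccc1)C)=O)OC)OC.[Cl-:8]`

The substrate carries a chlorine on C2, and the phenoxide brings O9. The step is an attack of an anionic nucleophile on a halogen-bearing aromatic carbon.

How open is C2 to attack? The forecaster reasoned that C2 was activated by its bond to the ring imine nitrogen and by the neighbouring carbon with the enone carbonyl. Negative charge should spread onto that nitrogen and into the acyl group. The forecaster thought that the fused thiadiazole ring would withdraw electron density too. A five-membered azole ring should still hold added charge poorly. Any adduct should be shallow at best. The highest point should lie at the addition of O9 to C2. Chloride loss should then need almost no further barrier.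

How high should that point be? The forecaster judged phenoxide a delocalized and fairly weak nucleophile. The partners should begin held together by ion-dipole contacts, and that stabilization would be partly given up once charge went onto the ring. Chloride should be a good leaving group, and the forecaster thought that an exothermic step would keep the barrier in check.

What should the two changing bonds look like at the transition state? The forecaster pictured C2-O9 as formed in good part but clearly longer than its final length. It reasoned that C2-Cl8 would stretch only moderately because the electron-accepting ring would take up much of the charge. Chloride departure should come after oxygen attack.

Now the calculation. Behind coordinates and energies stands a neural network potential named OrbMol v2. Barriers count from the complex of the two partners, as gas-phase electronic energy.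

The height comes first. This step carries a 23.3 kcal/mol barrier. The blind guess of 13.0 kcal/mol for the barrier ended up 10.3 kcal/mol too low. The whole step comes with a reaction energy of -24.4 kcal/mol, from the first minimum to the last, where the products remain together as one complex. The barrier is counted from a single conformer and arrangement of the partners, and a lower one may exist.

How do the bonds and the charge stand at the saddle point? The charges and the Wiberg bond orders were taken from GFN2-xTB. The calculation yields a C2-O9 bond order of 0.50 in the transition state and a C2-Cl8 bond order of 0.92. Beside them stands a C7-O9 bond order of 1.16. As for the two partners, the substrate has taken up electron density at the transition state, and the phenoxide has given up electron density at the saddle point.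

The new bond C2-O9 is the next question. The computed structures give C2-O9 at 1.36 Å at the path's product end. Against that stands C2-O9 measuring 1.78 Å at the saddle point. The forecast of 1.80 Å for C2-O9 came out 0.02 Å too long.

The last question is the bond to chlorine. For this bond the calculation returns C2-Cl8 measuring 1.72 Å in the path's first minimum. Set beside it is C2-Cl8 measuring 1.77 Å at the saddle. The guess of 1.95 Å for C2-Cl8 ended up 0.18 Å too long. The potential was fitted to ωB97M-V in def2-TZVPD. To agree with DFT on similar steps, the energy of the saddle point was lowered by three tenths of a kcal/mol.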